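Three bonds have to change in `CC1(C)CC[CH:7]([Se@:9](C)=[O:3])[CH2:6]C1>>C[Se:9][OH:3].CC1(C)CC[CH:7]=[CH:6]C1`: H6-O3 forms, H6-C6 breaks and C7-Se9 breaks. As drawn, from left to right, this step is a selenoxide syn elimination. The reactant `C[Se@:9](=[O:3])[CH:7]1CCC(C)(C)C[CH2:6]1` is built on a six-membered ring of carbon atoms. One ring carbon bears two methyl groups, and C7 bears the selenium atom Se9. Se9 in turn holds a methyl group and the oxygen atom O3, drawn with a double bond. C6 stands next to C7 in the ring and is a methylene carbon, and H6 is one of its two hydrogens. O3 is the atom that takes H6 from C6, and Se9 is the atom that leaves C7.

Two molecules stand on the right of the arrow. One is `C[Se:9][OH:3]`, in which Se9 holds its methyl group and O3, Se9-O3 drops to a single bond, and O3 now carries the former H6. The other is the ring `CC1(C)C[CH:6]=[CH:7]CC1`, in which C6-C7 rises to a double bond. The drawn structures leave open how high the path stands, where its transition state lies and how the bonds change relative to one another.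

Energies are given in electronic energy at B3LYP-D3(BJ)/def2-SVP in the gas phase and a barrier is counted from the minimum at the reactant end of the path, unless something else is named. By bond order is meant the Wiberg bond order in the IAO basis. Along the computed path, the bonds to look at are H6-O3, H6-C6 and C7-Se9: 27% into the stretch of the path in which the bonds change, the electronic energy at B3LYP-D3(BJ)/def2-SVP in the gas phase stands at 11.9 kcal/mol above the minimum at the reactant end of the path; H6-O3 is 1.83 Å long (bond order 0.09), H6-C6 is 1.12 Å long (0.85), C7-Se9 is 2.26 Å long (0.72).

Where does the transition state lie? The transition state lies at 62% of the stretch of the path in which the bonds change. How high does the path stand at that point? The calculation finds a 20.3 kcal/mol barrier in electronic energy above the minimum at the reactant end of the path at B3LYP-D3(BJ)/def2-SVP in the gas phase. Beside it stands a 30.1 kcal/mol barrier in electronic energy above the minimum at the reactant end of the path at ωB97M-V/def2-TZVP//B3LYP-D3(BJ)/def2-SVP in the gas phase. How far have the bond changes come there? Judged by how far the bond changes have come at the transition state, 44% on average (under 40% early, over 60% late), the transition state is central; the per cent of the stretch says where it lies on the way, which is another measure.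

Do H6-C6 and H6-O3 change together, or one after the other? Along the path H6-C6 and H6-O3 change together. And which of these two has come further at the transition state? H6-C6 and H6-O3 are about equally far along at the transition state. Along the path the bonds change in one stage. At what point of the stretch does each of the three drawn bonds reach half of its change? H6-O3 reaches half of its change at 64% of the stretch of the path in which the bonds change, H6-C6 reaches half of its change at 64% of that stretch and C7-Se9 reaches half of its change at 63% of that stretch.

Another point of the path shows H6-O3, H6-C6 and C7-Se9 again: 100% into the stretch of the path in which the bonds change, the electronic energy at B3LYP-D3(BJ)/def2-SVP in the gas phase stands at 1.2 kcal/mol above the minimum at the reactant end of the path; H6-O3 is 0.98 Å long (bond order 0.80), H6-C6 is 1.93 Å long (0.06), C7-Se9 is 2.81 Å long (0.08). The point at 100% of that stretch is not the path's end: its energy stands 9.3 kcal/mol above the minimum at the product end of the path. The step as a whole has a -8.1 kcal/mol reaction energy in electronic energy between the minima at the two ends of the path at B3LYP-D3(BJ)/def2-SVP in the gas phase.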